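Look first at what hangs on the reacting atoms. The diene `[CH2:5]=[CH:6][C:9](=[CH2:1])OC` carries a methoxy group on C9, the inner carbon joined to the methylene end C1. The other partner, `[CH2:8]=[CH:4]C(N)=O`, carries a primary amide group on C4, and C8 is its free methylene end. Which bonds are made? C5-C4 forms and C1-C8 forms, so a six-membered carbon ring closes. In the product `CO[C:9]1=[CH:6][CH2:5][C@H:4](C(N)=O)[CH2:8][CH2:1]1` C6-C9 rises to a double bond while C5-C6, C1-C9 and C4-C8 drop to single bonds, and the methoxy carbon and the amide carbon stand across the ring from each other.

What would you say about the energies from the drawings alone? The forecaster reasoned that the methoxy group pushes electron density toward the end next to it. It reasoned that the amide makes the free methylene end of the alkene the electrophilic position, so that this pairing of ends should be the helpful one. The forecaster judged the amide a weaker activator than an ester or an aldehyde, and it thought that the methoxy group would make up for some of that. The barrier was therefore expected somewhat below that of an unactivated pair. For the reaction energy, the forecaster argued that two pi bonds are traded for two sigma bonds, so that the step should run strongly toward the product.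

Now you need a convention: the level is ωB97M-V/def2-TZVP//B3LYP-D3(BJ)/def2-SVP in the gas phase and the energies are given in electronic energy, unless something else is named; a barrier is counted from the separated molecules. For the exo saddle point with its ring of six reacting atoms, the calculation finds a barrier of 18.6 kcal/mol in electronic energy above the separated molecules at ωB97M-V/def2-TZVP//B3LYP-D3(BJ)/def2-SVP in the gas phase. The blind forecast of 17.0 kcal/mol for the barrier in electronic energy above the separated molecules at ωB97M-V/def2-TZVP//B3LYP-D3(BJ)/def2-SVP in the gas phase came out 1.6 kcal/mol too low, which counts as a hit. On the product side: the blind forecast of -38.0 kcal/mol for the reaction energy in electronic energy between the separate, relaxed molecules of the two sides at ωB97M-V/def2-TZVP//B3LYP-D3(BJ)/def2-SVP in the gas phase came out 8.1 kcal/mol too high.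

Is that number the barrier? It is one of several for the same saddle point. Start with the vibrations: going from electronic energy to electronic energy with zero-point energy at B3LYP-D3(BJ)/def2-SVP in the gas phase raises the barrier, counted from the separated molecules, by 1.8 kcal/mol. One rung on, going from electronic energy to enthalpy at B3LYP-D3(BJ)/def2-SVP in the gas phase moves the barrier, counted from the separated molecules, by 1.0 kcal/mol, which counts as about the same. Then comes the free energy, where going from electronic energy to free energy (harmonic, 1 atm) at B3LYP-D3(BJ)/def2-SVP in the gas phase raises the barrier, counted from the separated molecules, by 14.7 kcal/mol. You can also change the standard state, and then the same saddle point has a barrier of 31.5 kcal/mol in free energy (harmonic, 1 M) above the separated molecules at ωB97M-V/def2-TZVP//B3LYP-D3(BJ)/def2-SVP in the gas phase.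

What is the treatment of low modes after Grimme? Each vibration's entropy is placed between that of a harmonic oscillator and that of a free rotor, closer to the rotor the softer the vibration is, while zero-point energy and enthalpy stay harmonic. With it the computed value is a barrier of 34.0 kcal/mol in free energy (low modes after Grimme, 1 atm) above the separated molecules at ωB97M-V/def2-TZVP//B3LYP-D3(BJ)/def2-SVP in the gas phase.

Finally, keep the geometries and change the level: on the geometries optimised at B3LYP-D3(BJ)/def2-SVP, the saddle point's and those of the minima on both sides, the barrier in electronic energy above the separated molecules in the gas phase comes to 11.8 kcal/mol at B3LYP-D3(BJ)/def2-SVP, 10.8 kcal/mol at B3LYP-D3(BJ)/6-31G(d), 11.8 kcal/mol at PBE0-D3(BJ)/def2-TZVP and 18.6 kcal/mol at ωB97M-V/def2-TZVP.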